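You begin with the bonds of this step: `O=C(Nc1ccc(F)c(Cl)c1)N1C[C@H]2C[C@@H]1C[C:3]2=[O:5].[IrH+:6]<-1<-2<-3<-4<-5([N:4](CC[NH2:7]5)S(=O)(=O)C)<-[c]5([c-]4(C)[c]1(C)[c]2([c]53C)C)C>>O=C(Nc1ccc(F)c(Cl)c1)N1C[C@H]2C[C@@H]1C[C@H:3]2[OH:5].[Ir+:6]<-1<-2<-3<-45([NH:7]CC[N:4]5S(C)(=O)=O)<-[c]5(C)[c-]1(C)[c]2([c]4([c]35C)C)C`. In the drawing C3-H6 and O5-H7 form, and Ir6-H6 and N7-H7 break. The step is a transfer of two hydrogens, one from iridium and one from nitrogen, to a carbonyl group. An arrow in the drawing marks a ligand atom that lends electrons to the metal, and neighbouring carbons with arrows are held side-on as one unit. The energies and geometries were taken from a neural network potential named OrbMol v2. What sits on the metal? The ligands of Ir6 at the start include pentamethylcyclopentadienyl and a mesylated ethylenediamine. Ir6 also carries H6, N7 carries H7, and the sulfonyl group sits on N4. Now read the partner: C3 carries O5 and belongs to a bridged bicycle, whose ring nitrogen bears a urea ending in a chlorofluorophenyl ring. The whole is neutral, as the charges drawn on the metal and on its ring cancel. This is a single step of the cycle, from a complex treated as formed. The two molecules make up a single complex at the start and at the end.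

The forecaster was given the structures, the type of step, the method and a remark on the start, and no number. The forecaster reasoned that the methyl groups on the ring pushed density onto iridium and made H6 a good hydride donor, while the mesyl group on N4 drew density away and left the proton H7 on the neighbouring N7 somewhat more acidic. It took the start for a hydrogen-bonded pair, with H7 held to O5, and counted the barrier from that bound minimum, free of any cost of association. It then turned to the ketone at C3, set in a strained bridged bicycle, and judged that going from a flat to a tetrahedral carbon relieved angle strain and helped both barrier and reaction energy against an open ketone, though the frame hindered one face somewhat and no strong electron-withdrawing group activated the carbonyl. It pictured a concerted but asynchronous outer-sphere step, with the hydride moving first, the proton lagging and O5 taking on alkoxide character, and on those grounds it judged the barrier modest. It placed the saddle point fairly central to slightly early, with the distance between C3 and H6 still well stretched and the metal hydride only partly lengthened. The product it saw as an unsaturated amido complex, stabilised by nitrogen donation to iridium and by the alcohol's hydrogen bond to N7. Strain relief, it thought, offset the cost of losing the metal hydride, which left the step roughly thermoneutral and slightly uphill.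

Now to the calculation. Where do the moving hydrogens stand? Ir6-H6 is 1.59 Å in the reactant form and 1.89 Å at the transition state. At the saddle point C3-H6 is 1.24 Å, in the product form 1.10 Å. N7-H7 runs from 1.02 Å in the reactant form to 1.16 Å in the transition structure. In the product form O5-H7 comes to 0.98 Å. The hydride still bridges metal and carbon at the transition state, nearer to carbon, while the proton is on the move. The saddle-point length of O5-H7 is left out, as the method fixes it less well. What angles do they make on the way across? The angle Ir6-H6-C3 is 153° at the transition state, and the angle N7-H7-O5 is 166° in the transition structure. What becomes of the carbonyl? O5-C3 comes to 1.32 Å at the saddle, against 1.21 Å in the reactant form and 1.41 Å in the product form. And the nitrogens on the metal? Ir6-N7 is 2.14 Å in the reactant form, 2.09 Å at the saddle and 1.98 Å in the product form. At the saddle point Ir6-N4 measures 2.08 Å; it is 2.13 Å in the reactant form and 2.01 Å in the product form.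

OrbMol v2 was fitted to ωB97M-V/def2-TZVPD, and a small network taught at this level on similar steps corrected its electronic energies. Electronic energies include no zero-point energy, while a hydrogen moves in this step. Barriers are counted from the starting form, as gas-phase electronic energy. The step faces a 20.5 kcal/mol barrier. Only one starting conformer and arrangement of the partners was followed. The second minimum sits 3.6 kcal/mol above the first, which leaves 16.9 kcal/mol for the reverse step.

How did the forecast fare? The guess of 9.0 kcal/mol for the barrier was 11.5 kcal/mol too low, and the forecast of 1.0 kcal/mol for the end minus the start ended up 2.6 kcal/mol too low. On C3-H6 at the transition state the forecaster offered 1.52 Å, which is 0.28 Å too long, and on Ir6-H6 at the transition state the forecaster offered 1.73 Å, which is 0.16 Å too short.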